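`CC(=O)Oc1ccc[c:5]([N:7]=[N+:6]=[N-:3])[n:1]1>>CC(=O)Oc1ccc[c:5]2[n:7][n:6][n:3][n:1]12`

`c1cc(-c2ccoc2)[n:1][c:5]([N:7]=[N+:6]=[N-:3])c1>>c1cc(-c2ccoc2)[n:1]2[n:3][n:6][n:7][c:5]2c1`

Read from left to right, both reactions drawn here are of one class: each is an azide-tetrazole ring closure.

The acetoxy member and the 3-furyl member start from the same core, a six-membered pyridine ring that carries an azide chain on one carbon and a further group on another. In the labelled drawings the ring nitrogen is N1, and its neighbour C5 carries the chain N7, N6, N3, with N7 bonded to C5. N6 bears the formal positive charge and the terminal N3 the formal negative one. The same change takes place in both members: N1-N3 forms, and no bond breaks. C5-N7 gains double-bond character in the drawn product. The new bond joins the end of the chain to the ring nitrogen, so N1, N3, N6, N7 and C5 make up a new ring. Each product holds a five-membered tetrazole ring fused to the six-membered ring, the two sharing one carbon-nitrogen bond, and is drawn with no formal charges. The one group that is changed stands on the other ring carbon bonded to N1, an atom without a label. This carbon is next to an atom that gains a bond and lies outside the new ring. In the acetoxy member it holds an acetoxy group, bonded through its ester oxygen. In the 3-furyl member it holds a 3-furyl group, a five-membered ring of four carbons and one oxygen, bonded through a carbon that is not adjacent to that oxygen.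

The barriers are told in electronic energy, in the gas phase; each structure is the one optimised at B3LYP-D3(BJ)/def2-SVP, whatever the level of its energy; a gap is called only where it is larger than 1.0 kcal/mol; a barrier means, for both members, the height above the reactant at its lowest located minimum. The acetoxy member comes to a barrier of 23.4 kcal/mol at B3LYP/def2-SVP, the 3-furyl member to one of 20.7 kcal/mol, a gap of 2.7 kcal/mol with the 3-furyl member as the lower. At B3LYP-D3(BJ)/def2-SVP the calculation gives 22.7 kcal/mol for the acetoxy member and 19.6 kcal/mol for the 3-furyl member, a gap of 3.1 kcal/mol with the 3-furyl member as the lower. The barriers move by -0.7 kcal/mol for the acetoxy member and by -1.1 kcal/mol for the 3-furyl member between B3LYP/def2-SVP and B3LYP-D3(BJ)/def2-SVP; the 3-furyl member's barrier less the acetoxy member's makes a gap of -2.7 kcal/mol before the change and of -3.1 kcal/mol after, a move of 0.4 kcal/mol. For the 424 pairs counted in this class, which 368 reactions make up, the median size of a barrier's move is 0.6 kcal/mol, that of a gap's move 0.1 kcal/mol; 0.1 kcal/mol or less holds for eight of ten gaps; counted over the 86 pairs whose gap is called at B3LYP/def2-SVP: the same order at B3LYP-D3(BJ)/def2-SVP in 79, the other order in none, too close to call in 7; this pair is one of those counted. Should a further pair of this class come up, carry the gap over from B3LYP/def2-SVP to B3LYP-D3(BJ)/def2-SVP unchanged and allow 0.1 kcal/mol, which covers eight cases of ten; a single barrier is another matter: its median move, 0.6 kcal/mol, is at least twice the gap's, 0.1 kcal/mol; what is counted is how the change of level carries through a pair, not the error of either level. The gap of this pair moves by 0.4 kcal/mol, which lies beyond the 0.1 kcal/mol of eight in ten; the pair's order holds: the 3-furyl member has the lower barrier at B3LYP/def2-SVP and at B3LYP-D3(BJ)/def2-SVP.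

How often such an estimate holds was counted on some computed cases of the class; for further cases it may hold less often.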